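At the reactant end of the path stands `C[C:6](=[C:8]=[CH:3]O)[C:9](C)(C)[CH3:4]`, with every bond still as drawn. C6 is double-bonded to C8, and C8 is double-bonded to C3, so three carbons form a cumulated chain. C3 carries the hydroxyl group and one hydrogen. C6 carries a methyl group and the quaternary carbon C9, which bears two further methyl groups and a third one, C4, with H4 among its hydrogens.

The reaction to follow is `C[C:6](=[C:8]=[CH:3]O)[C:9](C)(C)[CH3:4]>>C[C:9](C)=[CH2:4].C[C:6]#[C:8][CH2:3]O`. One molecule gives two: `[CH2:4]=[C:9](C)C`, in which C9 keeps its two methyl groups and is doubly bonded to C4, and `C[C:6]#[C:8][CH2:3]O`, in which C3 now carries two hydrogens beside the hydroxyl group. Comparing the two sides gives the list of changes. H4 passes from one carbon to another: C3-H4 forms and C4-H4 breaks. C9-C6 breaks, and this is the bond that separates the two fragments. C9-C4 rises to a double bond, C6-C8 becomes a triple bond, and C3-C8 drops to a single bond.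

At the transition state the reacting atoms form a ring of six atoms: C3, C8, C6, C9, C4 and H4. Walking round this ring, each link between neighbours is one of the six bonds on the list.

The open questions can now be put. Where along the path does the transition state lie? How high is it? Do the bonds change together or one after the other? And how much energy separates the two ends?

Barriers are counted from the minimum at the reactant end of the path; unless something else is named they are given in electronic energy, in the gas phase, at B3LYP-D3(BJ)/def2-SVP. By bond order is meant the Wiberg bond order in the IAO basis. The three bonds to watch along the path are C3-H4, C4-H4 and C9-C6. At 2% of the stretch of the path in which the bonds change the electronic energy at B3LYP-D3(BJ)/def2-SVP in the gas phase is 21.1 kcal/mol above the minimum at the reactant end of the path, with C3-H4 at 1.96 Å (bond order 0.03), C4-H4 at 1.09 Å (0.93), C9-C6 at 1.74 Å (0.87).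

Next comes the top of the climb. The transition state lies at 58% of the stretch of the path in which the bonds change, and judged by how far the bond changes have come, the transition state is central. The climb to this saddle point comes out as a barrier in electronic energy above the minimum at the reactant end of the path at B3LYP-D3(BJ)/def2-SVP in the gas phase that comes to 58.9 kcal/mol. A second figure for the same climb is a barrier in electronic energy above the minimum at the reactant end of the path at ωB97M-V/def2-TZVP//B3LYP-D3(BJ)/def2-SVP in the gas phase that comes to 65.1 kcal/mol.

The question of sequence is answered bond by bond: C3-H4 reaches half of its change at 58% of the stretch of the path in which the bonds change, C4-H4 reaches half of its change at 56% of that stretch, and C9-C6 reaches half of its change at 49% of that stretch. Does the energy profile break into separate stages? The path has a single stage.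

Beyond the saddle point, the same three bonds are the ones to read again. At 75% of the stretch of the path in which the bonds change the electronic energy at B3LYP-D3(BJ)/def2-SVP in the gas phase is 51.9 kcal/mol above the minimum at the reactant end of the path, with C3-H4 at 1.12 Å (bond order 0.77), C4-H4 at 1.72 Å (0.13), C9-C6 at 2.47 Å (0.11). At 75% of that stretch the path is not yet at its end: the energy there lies 29.7 kcal/mol above the minimum at the product end of the path. The calculation gives a reaction energy of 22.2 kcal/mol in electronic energy between the minima at the two ends of the path at B3LYP-D3(BJ)/def2-SVP in the gas phase.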